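What barrier and what transition state does the step `C[C:8](C)(/[CH:3]=[CH:1]/c1ncco1)[S:2][C:4]#[N:5]>>C[C:8](C)=[CH:3][C@@H:1](c1ncco1)[N:5]=[C:4]=[S:2]` have? The forecaster could see the structures, the bonds that change, the level and the medium, but it could see no number of the calculation. In the reactant, S2 is bonded to C8 and to the cyano carbon C4, and C4 is bonded to N5. C8 carries two methyl groups and C3, and C3 is double-bonded to C1. C1 carries a five-membered ring that holds one nitrogen and one oxygen. In the product, N5 is bonded to C1, C4 sits between N5 and S2 and is now double-bonded to each, and the alkene double bond joins C3 and C8. As drawn, from left to right, this step is a [3,3]-sigmatropic rearrangement of an allylic cyanate or thiocyanate to an isocyanate or isothiocyanate. The drawing requires that N5-C1 forms and S2-C8 breaks.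

From these structures the forecaster pictured S2, C4, N5, C1, C3 and C8 closing a cyclic transition state. The forecaster reasoned that S2-C8 would be a weak bond at a tertiary carbon. It thought that the product would gain from its more substituted alkene. It also assumed that an isothiocyanate would be intrinsically more stable than a thiocyanate. The forecaster argued that the ring on C1 would help the barrier more than the thermochemistry. The forecaster expected these substituents to push the step forward and named a figure for the barrier. It reasoned that the tertiary leaving carbon would let bond breaking run ahead of bond making. The forecaster expected a stretched S2-C8 bond at the transition state and guessed a distance for it and for N5-C1. The forecaster concluded that the transition state would be central, with one bond far advanced and the other partway to its final state.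

Unless something else is named, an energy here is an enthalpy at ωB97M-V/def2-TZVP on geometries from B3LYP-D3(BJ)/def2-SVP in the gas phase and a barrier is counted from the minimum at the reactant end of the path. The calculation arrives at a reaction energy of 1.7 kcal/mol at ωB97M-V/def2-TZVP//B3LYP-D3(BJ)/def2-SVP in the gas phase, in enthalpy, between the minima at the two ends of the path. For the climb to the transition state, the computed profile has a barrier of 23.7 kcal/mol at ωB97M-V/def2-TZVP//B3LYP-D3(BJ)/def2-SVP in the gas phase, in enthalpy, above the minimum at the reactant end of the path. The blind forecast of 24.0 kcal/mol for the barrier in enthalpy above the minimum at the reactant end of the path at ωB97M-V/def2-TZVP//B3LYP-D3(BJ)/def2-SVP in the gas phase turned out 0.3 kcal/mol too high, which counts as a hit.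

The forming bond appears in the optimised structures as N5-C1 measuring 1.45 Å at the product end of the path and N5-C1 measuring 2.17 Å at the transition state. The forecast of 2.10 Å for N5-C1 turned out 0.07 Å too short, which counts as a hit. The breaking bond enters the path as S2-C8 measuring 1.92 Å at the reactant end of the path and reaches S2-C8 measuring 2.99 Å at the transition state. The forecast of 2.70 Å for S2-C8 turned out 0.29 Å too short.

How has charge shifted on the way to the transition state, and what has become of the bond orders? The bond orders are of Wiberg's kind, in the IAO basis and the charges are IAO charges, at B3LYP-D3(BJ)/def2-SVP. Sulfur carries 0.19 e on S2 at the reactant end of the path and then -0.09 e on S2 at the transition state. The tertiary carbon carries 0.02 e on C8 at the reactant end of the path and then 0.13 e on C8 at the transition state. The nitrogen carries -0.24 e on N5 at the reactant end of the path and then -0.34 e on N5 at the transition state. The carbon bearing the ring carries -0.16 e on C1 at the reactant end of the path and then -0.02 e on C1 at the transition state.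

The two bonds drawn as forming and breaking appear as N5-C1 with a bond order of 0.28 and S2-C8 with a bond order of 0.13. The cyano unit has C4-S2 with a bond order of 1.57 and N5-C4 with a bond order of 2.35. The three-carbon unit has C8-C3 with a bond order of 1.56 and C3-C1 with a bond order of 1.31. N5-C1 stands at 29% of its change in bond order, and S2-C8 stands at 85% of its change in bond order. On average the two forming and breaking bonds stand at 57% of their change in bond order, with a synchronicity of 0.51 at the transition state. Along the path the bonds change in one stage. On the position of the transition state along the path: the blind forecast that the transition state would be central holds: the transition state is central.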